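Start with what is drawn. The reactant `C[c:6]1[c:1](N)[c:2](O)[nH][cH:7]1` is a five-membered ring holding one nitrogen, which carries a hydrogen. C2 and C7 are the two ring carbons bonded to that nitrogen. C2 bears a hydroxyl group, C7 only a hydrogen. C1, next to C2, bears an amino group, and C6, next to C7, bears a methyl group. In the product `C[C:6]1=[C:1](N)[C:2]2(O)N[CH:7]12` there is a bond across the ring: C2-C7 forms. That divides the old ring into a four-membered ring of carbons and a three-membered ring that contains the nitrogen, with the hydroxyl group now on a carbon shared by both rings. The one double bond left in the drawing lies between C1 and C6, still flanked by the amino and methyl groups.

What would one make of this with no computer at hand? The forecaster reasoned that the flat ring would give up all the stabilisation of its delocalised electrons. It also expected the two small fused rings of the product to be costly. The forecaster thought that the hydroxyl and amino groups would help the reactant more than the product, and that the methyl group would be a spectator. From these costs it expected a barrier above ordinary pericyclic values. The forecaster argued that a product so high in energy should have a transition state much like it, that is, a late one. It pictured a single saddle, with the closure expected to run in one stage.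

Now follow the carbon-carbon contact across the ring along the computed path. Two conventions are needed for that: unless something else is named, an energy here is an electronic energy at B3LYP-D3(BJ)/def2-SVP in the gas phase, and a barrier is counted from the minimum at the reactant end of the path; and the bond orders are of Wiberg's kind, in the IAO basis. The place to begin looking is the gap between the two carbons next to nitrogen: 1% into the stretch of the path in which the bonds change, the electronic energy at B3LYP-D3(BJ)/def2-SVP in the gas phase stands at 91.7 kcal/mol above the minimum at the reactant end of the path; C2-C7 is 2.17 Å long (bond order 0.16). Where on this stretch does the top of the hill come? According to the calculation, the transition state lies at 35% of the stretch of the path in which the bonds change. As to its position, the blind forecast that the transition state would be late does not hold: judged by how far the bond changes have come, the transition state is central. The top itself corresponds to a barrier of 96.0 kcal/mol in electronic energy above the minimum at the reactant end of the path at B3LYP-D3(BJ)/def2-SVP in the gas phase. Energies recomputed on the same geometries give a barrier of 93.0 kcal/mol in electronic energy above the minimum at the reactant end of the path at ωB97M-V/def2-TZVP//B3LYP-D3(BJ)/def2-SVP in the gas phase. On the height, the blind forecast of 78.0 kcal/mol for the barrier in electronic energy above the minimum at the reactant end of the path at B3LYP-D3(BJ)/def2-SVP in the gas phase was 18.0 kcal/mol too low. Next, look at the same two carbons near the product end, where the new ring bond is to be judged by its length: 97% into the stretch of the path in which the bonds change, the electronic energy at B3LYP-D3(BJ)/def2-SVP in the gas phase stands at 80.2 kcal/mol above the minimum at the reactant end of the path; C2-C7 is 1.54 Å long (bond order 0.89). The blind forecast that the path would run in one stage holds: the path has a single stage.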